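Both molecules carry the same six-membered ring: `O=[C:6]1[O:3][CH2:4][CH:2]=[CH:1][C@@H:5]1Cc1ccccc1` and `C[Si](C)(C)C[C@H:5]1[CH:1]=[CH:2][CH2:4][O:3][C:6]1=O`. Going round it, C6 is the carbonyl carbon, O3 is the ring oxygen, C4 is a methylene, C2 and C1 share the double bond, and C5 closes the ring back to C6. Each reactant has a carbon substituent on C5, and that is the one change: a benzyl group in one, a (trimethylsilyl)methyl group in the other. In both groups a methylene is the atom attached to C5, and the phenyl ring or the silicon stands on that methylene.

What do the reacting atoms do? C5-C6 breaks, C4-O3 breaks, and carbon dioxide leaves. O3-C6 rises to a double bond, C5-C1 rises to a double bond, C2-C4 rises to a double bond, and C1-C2 drops to a single bond. The other product is the open diene that carries the varied group, `[CH2:4]=[CH:2]/[CH:1]=[CH:5]/Cc1ccccc1` or `[CH2:4]=[CH:2]/[CH:1]=[CH:5]/C[Si](C)(C)C`. The varied group stands on C5, an atom that loses its bond to C6.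

From the structures alone, what should the group do to the barrier? The forecaster reasoned that the carbon-oxygen bond would break ahead of C5-C6. That should leave a mild negative character on C5 at the saddle point. A group that donates electron density into C5 should raise the barrier slightly. A group that can disperse the negative character should lower it slightly. The forecaster judged the (trimethylsilyl)methyl group to be strongly electron-releasing. The forecaster thought the benzyl group slightly withdrawing and able to disperse a little charge. Both effects should be weak because a methylene would separate each group from the reacting center. The forecaster concluded that the benzyl member would have the lower barrier by the gap that such weak effects would allow.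

The level is ωB97M-V/def2-TZVP//B3LYP-D3(BJ)/def2-SVP in the gas phase and the energies are given in electronic energy, unless something else is named; a barrier is counted from the reactant at its lowest located minimum. Now the order of the two members: the blind forecast that the benzyl member would have the lower barrier does not hold: the barrier in electronic energy above the reactant at its lowest located minimum at ωB97M-V/def2-TZVP//B3LYP-D3(BJ)/def2-SVP in the gas phase for the benzyl member, 44.4 kcal/mol, is higher than that for the (trimethylsilyl)methyl member, 43.3 kcal/mol. The blind forecast of 1.2 kcal/mol for the gap by which the benzyl member would lie below the other, both barriers taken in electronic energy above the reactant at its lowest located minimum at ωB97M-V/def2-TZVP//B3LYP-D3(BJ)/def2-SVP in the gas phase, came out 2.3 kcal/mol too large.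

And the distance between the two members? The barrier in electronic energy above the reactant at its lowest located minimum at ωB97M-V/def2-TZVP//B3LYP-D3(BJ)/def2-SVP in the gas phase of the (trimethylsilyl)methyl member lies 1.1 kcal/mol below that of the benzyl member.

What do the two transition states look like? The group stands on C5. The bond to ask about next is C5-C6, and then C4-O3. The charges are IAO charges and the bond orders are of Wiberg's kind, in the IAO basis, at B3LYP-D3(BJ)/def2-SVP. The two members are about the same in the share of its change in bond order that C5-C6 has made, the share of its change in bond order that C4-O3 has made, the charge on C5, the charge on C4, the charge on O3 and the charge on C6, all at the transition state.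

Within each member the two breaking bonds can be set against each other. At the transition state of the benzyl member, C5-C6 is less advanced than C4-O3, and C4-O3 is further along than C5-C6 at the transition state of the (trimethylsilyl)methyl member. As to the place of the saddle point on the path, the transition state is central in both members.

Where does the step end? Each member gives carbon dioxide and its diene. The reaction energy in electronic energy between the separate, relaxed molecules of the two sides at ωB97M-V/def2-TZVP//B3LYP-D3(BJ)/def2-SVP in the gas phase for the benzyl member, -0.1 kcal/mol, is higher than that for the (trimethylsilyl)methyl member, -1.6 kcal/mol.

How far does the gap hang on the method? Finally, the barrier in electronic energy above the reactant at its lowest located minimum at B3LYP-D3(BJ)/def2-SVP in the gas phase for the benzyl member, 39.0 kcal/mol, and that for the (trimethylsilyl)methyl member, 38.6 kcal/mol, are about the same.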